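`C[N+:6](C)([O-:5])[CH2:9][CH:1](CC#N)CC#N`

Which of H1-O5, H1-C1 and C9-N6 have to be made and which broken in `C[N+:6](C)([O-:5])[CH2:9][CH:1](CC#N)CC#N>>C[N:6](C)[OH:5].N#CC[C:1](CC#N)=[CH2:9]`? The step drawn here, read from left to right, is a Cope elimination.

What is the starting molecule? The reactant `C[N+:6](C)([O-:5])[CH2:9][CH:1](CC#N)CC#N` is a neutral amine oxide. N6 carries a formal positive charge, and O5, bound to N6 alone, carries a formal negative charge. The other three substituents on N6 are two methyl groups and the methylene carbon C9. C9 is bonded to C1, a tertiary carbon that bears H1 and two cyanomethyl arms, each ending in a cyano group.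

Which bonds change? One bond forms and two break. H1-O5 forms as the hydrogen on C1 passes to the oxygen on N6. H1-C1 breaks, and C9-N6 breaks in the same step.

What comes out? Two molecules separate. In `C[N:6](C)[OH:5]`, dimethylhydroxylamine, O5 bears the former H1, and neither N6 nor O5 carries a formal charge. In `[CH2:9]=[C:1](CC#N)CC#N`, C1-C9 rises to a double bond, and C9 is a methylene end.

How high is the barrier of this step?

Both barriers are electronic energies in the gas phase, counted from the reactant at its lowest located minimum, on geometries from B3LYP-D3(BJ)/def2-SVP. 18.7 kcal/mol at B3LYP-D3(BJ)/def2-SVP, 20.9 kcal/mol at B3LYP-D3(BJ)/def2-TZVP: this step's barrier moves by +2.2 kcal/mol between the two. In its class, 81 steps computed alike, the same change comes to +2.8 kcal/mol in the median and to between +1.5 kcal/mol and +3.7 kcal/mol in eight of ten: this step lies inside that span. The barrier at B3LYP-D3(BJ)/def2-TZVP of a next step computed alike is estimated by its barrier at B3LYP-D3(BJ)/def2-SVP with the class's median added, give or take 1.3 kcal/mol: it held in eight of ten or more of these steps. The bare distance between this step's two barriers is 2.2 kcal/mol; counting the median in, the sum is 21.5 kcal/mol, the distance 0.6 kcal/mol: within the allowance. The 81 steps counted do not include this step.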